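Let us read the structures as drawn. Methanol, `C[OH:2]`, carries a methyl group on O2, and O2 bears H2. In the partner, `C=[C:9](C)[CH:7]=O`, C9 is one carbon of a double bond to a methylene end, it carries a methyl group, and it is bonded to the formyl carbon C7, which has its own hydrogen and a double bond to oxygen. On the product side we have `C=[C:9](C)[O:2]C` and `O=[CH2:7]`. So O2-C9 forms and H2-C7 forms, while O2-H2 breaks and C9-C7 breaks. The four reacting atoms make a ring of four atoms at the transition state.

What would one say with the structures alone? The forecaster reasoned that a strong single bond between two unsaturated carbons has to be cut. It reasoned that this bond draws further stability from conjugation of the alkene with the carbonyl group. With a four-membered ring and no catalyst or proton shuttle at hand, the barrier was expected to be very high. The forecaster argued that C9 could not easily take a fifth bond, so that C9-C7 would have to be stretched considerably before O2 could bind. The oxygen was expected to approach C9 with a lone pair while still holding H2 in part, so O2-C9 should be long at the saddle point. The forecaster concluded that C9-C7 should be further along than O2-C9.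

The RGD1 data set gives the saddle point and the energies: electronic energies at B3LYP-D3/TZVP in the gas phase, each side as the set optimised it, each molecule on its own. Ours, on the set's geometries, are the bond orders (Wiberg, IAO basis) and the IAO charges, at B3LYP-D3(BJ)/def2-SVP. The set assigned the saddle point to this reaction with a trained classifier, and it reports no path followed from it at a DFT level.

Now the geometry of the ring. The optimised saddle point has H2-C7 at 1.72 Å and O2-C9 at 1.61 Å and O2-H2 at 1.06 Å and C9-C7 at 2.09 Å at the transition state. For the breaking carbon-carbon bond, the forecast of 2.05 Å for C9-C7 was 0.04 Å too short, which counts as a hit. On the new bond to oxygen: the forecast of 1.90 Å for O2-C9 was 0.29 Å too long.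

How far has each bond come? In bond order terms, O2-C9 has made 63% of its change in bond order, and C9-C7 has made 63% of its change in bond order. The blind forecast that C9-C7 would be further along than O2-C9 at the transition state does not hold: at the transition state, O2-C9 and C9-C7 are about equally far along. The two bonds to H2 come next: O2-H2 has made 31% of its change in bond order at the transition state, and H2-C7 has made 22% of its change in bond order. Against the heavy-atom pair, O2-C9 is further along than O2-H2 at the transition state, and at the transition state, C9-C7 is further along than H2-C7. Over the whole ring, on average the four forming and breaking bonds stand at 45% of their change in bond order at the transition state, and the transition state is central.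

How high is all this? The calculation finds a 95.4 kcal/mol barrier above the separate reactants. As to that height, the blind forecast of 95.0 kcal/mol for the barrier was 0.4 kcal/mol too low, which counts as a hit. Setting the two sides next to each other gives a reaction energy of 15.5 kcal/mol. For the way back we have a 79.9 kcal/mol reverse barrier above the separate products.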